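`C[Si](C)(C)[C:9]([CH2:8][O:4][CH:6]=[CH2:1])=[CH2:3]`

C1-C3 forms and O4-C8 breaks, in one step: `C[Si](C)(C)[C:9]([CH2:8][O:4][CH:6]=[CH2:1])=[CH2:3]>>C[Si](C)(C)[C:9](=[CH2:8])[CH2:3][CH2:1][CH:6]=[O:4]`. The new bond joins two terminal carbons of the reactant, and the bond that goes links oxygen to a methylene carbon.

The reactant is `C=COCC(=C)[Si](C)(C)C`, with labels `C[Si](C)(C)[C:9]([CH2:8][O:4][CH:6]=[CH2:1])=[CH2:3]`. It is an open-chain ether, with no ring anywhere in the drawing. O4 carries two carbon arms. On one side stands C6, which bears one hydrogen and is double-bonded to the methylene carbon C1. On the other side stands C8, a methylene carbon bonded to C9. C9 is double-bonded to the terminal methylene carbon C3, and it carries the trimethylsilyl group. Walking along the atoms C1, C6, O4, C8, C9 and C3 gives a line of six atoms, and C1 and C3 are its two ends, so joining them closes the line into a ring of six atoms while the link at O4 and C8 opens it on the far side.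

Apart from hydrogens, the trimethylsilyl group is the one substituent on the reacting atoms: it stands directly on C9, the middle carbon of the three-carbon unit C8, C9, C3.

The remaining bonds shift in the same step. C6-O4 rises to a double bond, and so does C8-C9. C1-C6 drops to a single bond, and so does C9-C3.

The product is `C=C(CCC=O)[Si](C)(C)C`, with labels `C[Si](C)(C)[C:9](=[CH2:8])[CH2:3][CH2:1][CH:6]=[O:4]`, again an open chain. O4 ends up as the carbonyl oxygen of an aldehyde at C6. C1 and C3 are now two neighbouring methylene groups in the chain that runs from C6 to C9. The trimethylsilyl group stays on C9, which is again an alkene carbon, and C8 is now the terminal methylene of that alkene.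

For this reaction's class there is a card, counted over 54 reactions that we computed ourselves; as drawn, each is a Claisen-type [3,3]-sigmatropic rearrangement of an allyl vinyl or allyl aryl ether, sulfide or amine, and each has a path that joins its two ends; all of them are computed here along the path that passes through a boat-shaped saddle point, and start from a 5-substituted allyl vinyl ether. Energies are electronic energies at ωB97M-V/def2-TZVP//B3LYP-D3(BJ)/def2-SVP in the gas phase; a barrier counts from the minimum at the reactant end of the path. Eight of ten barriers of the card lie between 33.5 kcal/mol and 37.6 kcal/mol; the median is 35.9 kcal/mol. With each member left out in turn, the median of the others misses its barrier by 1.3 kcal/mol on the mean and comes within two kcal/mol for 83% of them. Made without this reaction, the estimate is 35.8 kcal/mol. The barrier from the calculation itself is 38.2 kcal/mol. Against the card's middle eight tenths this barrier lies over the span's upper end. The estimate came out 2.4 kcal/mol too low, a miss larger than the card's mean error of 1.3 kcal/mol. At the saddle point, C1-C3: between 2.31 Å and 2.43 Å in eight of ten of the card's reactions, 2.38 Å by the card's estimate, 2.41 Å in the calculation; O4-C8: between 1.87 Å and 1.97 Å in eight of ten of the card's reactions, 1.94 Å by the card's estimate, 1.97 Å in the calculation. By how far its bonds have changed, this is a central transition state.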